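`CN(C)C(=O)C[C:1]1([F:5])[N:7]=[N:6]1>>CN(C)C(=O)C[C:1][F:5].[N:7]#[N:6]`

`CC(=O)OCC[C:1]1(F)[N:7]=[N:6]1>>CC(=O)OCC[C:1]F.[N:7]#[N:6]`

One class holds both reactions shown: taken from left to right as drawn, either one is a loss of dinitrogen from a diazirine to a carbene.

One group separates the two reactions: the methylene carbon bonded to C1 bears a dimethylcarbamoyl group in the dimethylcarbamoyl member and an acetoxymethyl group in the acetoxymethyl member. On the left-hand side of each reaction stands one molecule, with a three-membered diazirine ring of C1, N6 and N7, in which C1 also bears fluorine and that methylene carbon. On the right-hand side stand two molecules: dinitrogen, made up of N6 and N7, and a carbene in which C1 is bonded to two atoms, fluorine and the methylene carbon. The bonds C1-N6 and C1-N7 are gone on the right-hand side, and the ring is gone with them. N7-N6 is drawn as a double bond on the left-hand side and as a triple bond on the right-hand side, and this added bond between N7 and N6 is the one that the left-hand side lacks. The changed group is bonded to none of C1, N6 and N7: on both sides of each reaction its point of attachment is the methylene carbon next to C1, and none of its own bonds changes.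

At neither level is a structure relaxed again: reactants and products stand as optimised at B3LYP-D3(BJ)/def2-SVP; one definition serves both members: right-hand side less left-hand side, taken between the separate, relaxed molecules of the two sides; lower means more negative or less positive, and a lower member is named only where the two differ by more than 1.0 kcal/mol; the four reaction energies are electronic energies, computed for the gas phase.

The dimethylcarbamoyl member's reaction energy at B3LYP-D3(BJ)/def2-SVP amounts to 13.1 kcal/mol, the acetoxymethyl member's to 14.9 kcal/mol; the difference comes to 1.8 kcal/mol, and the lower value belongs to the dimethylcarbamoyl member.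

For the reaction energy at B3LYP-D3(BJ)/def2-TZVP the calculation returns 6.2 kcal/mol for the dimethylcarbamoyl member and 6.8 kcal/mol for the acetoxymethyl member; with a difference of 0.6 kcal/mol no lower member is named.

The difference, the acetoxymethyl member's reaction energy less the dimethylcarbamoyl member's, is itself a reaction energy: that of a formal exchange, the acetoxymethyl member's reaction run forwards and the dimethylcarbamoyl member's run backwards.

Between B3LYP-D3(BJ)/def2-SVP and B3LYP-D3(BJ)/def2-TZVP the shifts in reaction energy are -6.9 kcal/mol for the dimethylcarbamoyl member, -8.1 kcal/mol for the acetoxymethyl member; the difference reads +1.8 kcal/mol at B3LYP-D3(BJ)/def2-SVP and +0.6 kcal/mol at B3LYP-D3(BJ)/def2-TZVP and so changes by 1.2 kcal/mol.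

For this class the count runs over 102 pairs, which draw on 78 reactions: the median shift of a reaction energy is 7.7 kcal/mol in size, the median change of a difference 0.4 kcal/mol; eight in ten differences change by 0.8 kcal/mol or less; 64 pairs can be ranked at B3LYP-D3(BJ)/def2-SVP, and at B3LYP-D3(BJ)/def2-TZVP the ranking is unchanged in 55, reversed in none and lost, as too close, in 9; the pairs counted for the class include this pair.

If a pair is a new one of this class, no correction is applied: the difference at B3LYP-D3(BJ)/def2-SVP is taken over at B3LYP-D3(BJ)/def2-TZVP, and eight times out of ten that misses by 0.8 kcal/mol or less; in 55 of the 64 ranked pairs the lower member stays the same; for a single reaction energy the median shift is 7.7 kcal/mol: at least twice a difference's 0.4 kcal/mol; the accuracy of either level is not what these counts test.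

This pair: a change of 1.2 kcal/mol in the difference, outside the 0.8 kcal/mol that covers eight pairs in ten; and a ranking is possible at B3LYP-D3(BJ)/def2-SVP (the dimethylcarbamoyl member lower) but not at B3LYP-D3(BJ)/def2-TZVP.

How often such an estimate holds was counted on some computed cases of the class; for further cases it may hold less often.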